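Question: what does the reaction `CCC[C:3]#[N+:9][S-:6].C[Se][CH:2]=[CH2:7]>>CCC[C:3]1=[N:9][S:6][C@H:2]([Se]C)[CH2:7]1` make, which bonds change in it, and how high is its barrier?

Answer: C3 carries the propyl chain and is joined by a triple bond to N9. N9 bears a formal positive charge and is joined to S6, which bears a formal negative charge. These three atoms form the core of the nitrile sulfide `CCC[C:3]#[N+:9][S-:6]`, and its two ends are C3 and S6. The other reactant, `[CH2:7]=[CH:2][Se]C`, is methyl vinyl selenide. In it, C2 carries one hydrogen and the methylselanyl group, with selenium bonded directly to that carbon, while C7 is the methylene end of the carbon-carbon double bond.

Reading across the arrow, each end of the three-atom unit meets one carbon of the double bond. C3-C7 forms and S6-C2 forms, which makes two new bonds in this one step. They close a five-membered ring of C3, N9, S6, C2 and C7. In the ring, sulfur is bonded to the carbon bearing selenium, and the methylene stands between that carbon and the carbon bearing the propyl chain. C7-C2 drops to a single bond. C3-N9 is a triple bond as drawn in the reactant and a double bond as drawn in the product. The formal charges on N9 and S6 are gone in the product, where those two atoms are joined by a single bond. C2 is a stereocentre in the product as drawn. The propyl chain and the methyl group on selenium are carried along unchanged. What remains to be answered is the height of the barrier on the way to this ring.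

Each number in a solvent rests on single points at the gas-phase geometries, in electronic energy at B3LYP-D3(BJ)/def2-SVP, and is set against the gas phase; the barrier is counted from the complex of the two partners; up to 0.5 kcal/mol counts as about the same. The calculation finds a barrier of 11.7 kcal/mol in the gas phase. For acetonitrile, the conductor-like model raises the barrier by 0.4 kcal/mol; SMD raises it by 0.5 kcal/mol: both count as about the same as in the gas phase. For toluene, the conductor-like model raises the barrier by 0.2 kcal/mol; SMD raises it by 0.6 kcal/mol: the first counts as about the same as in the gas phase. Between the two solvents in the conductor-like model the barrier differs by 0.2 kcal/mol, which counts as about the same. Charges are IAO charges. The labelled atoms are C3, N9 and S6 of the nitrile sulfide and C2 and C7 of the vinyl group, where C3-C7 and S6-C2 form, C7-C2 drops to a single bond and C3-N9 goes from triple to double as drawn. At the transition state the labelled atoms bear about as much charge, signs aside, as at the reactant end of the path. Take 100 steps computed alike whose labelled atoms bear about as much charge, signs aside, at the transition state: acetonitrile in the conductor-like model lowers the barrier in 47 of them, leaves it about the same in 35 and raises it in 18; this step is among the 35 with about the same barrier; in SMD acetonitrile leaves this step's barrier about the same.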